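Notes on the pair as drawn: `CC/[CH:5]=[N+:4](/C)[O-:2]` and `CCOC[C:9]#[CH:8]`. In the first molecule, C5 carries an ethyl group and one hydrogen and is double-bonded to N4. N4 carries a methyl group and the formal plus charge, and O2 beside it has the formal minus charge. In the second molecule, C8 is the bare alkyne end with its hydrogen, while C9 carries a methylene that leads on to an ethyl ether oxygen. The reacting ends of the first molecule are C5 and O2, and they can meet C8 and C9 in two ways.

Way one is the substituted carbon at oxygen path: `CC/[CH:5]=[N+:4](/C)[O-:2].CCOC[C:9]#[CH:8]>>CCOC[C:9]1=[CH:8][C@H:5](CC)[N:4](C)[O:2]1`. Here C5-C8 and O2-C9 form. Way two is the substituted carbon at carbon path: `CC/[CH:5]=[N+:4](/C)[O-:2].CCOC[C:9]#[CH:8]>>CCOC[C:9]1=[CH:8][O:2][N:4](C)[C@@H:5]1CC`. Here C5-C9 and O2-C8 form. Each product has a five-membered ring with O2 and N4 side by side, and in each C5-N4 drops to a single bond and C8-C9 drops to a double bond. Each path makes one carbon-carbon and one carbon-oxygen bond. What changes is where the ether arm ends up: on the ring carbon next to O2 in one product, next to C5 in the other.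

The forecaster reasoned that C5 was the occupied end of the pair, with its ethyl group beside the methyl-bearing nitrogen. It reasoned that bringing C9 and its arm against C5 would stack two substituted centres together. It thought that O2 would be the open partner for C9. The forecaster mistakenly pictured the filled orbital of the first molecule with its largest lobe on C5, though in a nitrone such as this that lobe is on the oxygen, and it expected the empty orbital of the alkyne to have its largest lobe on C8. Matching the lobes as it pictured them would mean C5 to C8. The forecaster expected that the substituted carbon at oxygen path would have the lower barrier.

Unless something else is named, barriers are counted from the separated molecules and given in electronic energy, in the gas phase, at ωB97M-V/def2-TZVP//B3LYP-D3(BJ)/def2-SVP. The blind forecast that the substituted carbon at oxygen path would have the lower barrier does not hold: the barrier in electronic energy above the separated molecules at ωB97M-V/def2-TZVP//B3LYP-D3(BJ)/def2-SVP in the gas phase on the substituted carbon at oxygen path, 13.6 kcal/mol, and that on the substituted carbon at carbon path, 13.6 kcal/mol, are about the same. Put as a gap, the barrier in electronic energy above the separated molecules at ωB97M-V/def2-TZVP//B3LYP-D3(BJ)/def2-SVP in the gas phase of the substituted carbon at carbon path and that of the substituted carbon at oxygen path lie 0.0 kcal/mol apart, which counts as about the same. The substituted carbon at oxygen path and the substituted carbon at carbon path lie too close to name a winner. For the overall reaction, the reaction energy in electronic energy between the separate, relaxed molecules of the two sides at ωB97M-V/def2-TZVP//B3LYP-D3(BJ)/def2-SVP in the gas phase on the substituted carbon at oxygen path, -50.7 kcal/mol, and that on the substituted carbon at carbon path, -50.7 kcal/mol, are about the same.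

Next, the two transition states, each with a ring of five reacting atoms. Bond orders are Wiberg bond orders in the IAO basis and charges are IAO charges, at B3LYP-D3(BJ)/def2-SVP. Start with the new bonds: C5-C8 stands at 35% of its change in bond order at the transition state of the substituted carbon at oxygen path, and O2-C9 stands at 25% of its change in bond order. Over to the other pairing: C5-C9 stands at 32% of its change in bond order at the transition state of the substituted carbon at carbon path, and O2-C8 stands at 30% of its change in bond order. C5-C9 and O2-C8 are about equally far along at the transition state of the substituted carbon at carbon path. As for position along the path, the transition state is early in both paths.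

Now the charges on the reacting atoms. At the carbon end of the first molecule, the charge on C5 at the transition state of the substituted carbon at oxygen path, -0.02 e, and that at the transition state of the substituted carbon at carbon path, -0.02 e, are about the same. At the oxygen end, the calculation has -0.46 e on O2 at the transition state of the substituted carbon at oxygen path and -0.44 e on O2 at the transition state of the substituted carbon at carbon path. On the alkyne side, one pairing shows -0.28 e on C8 at the transition state of the substituted carbon at oxygen path and 0.00 e on C9. The other pairing shows -0.16 e on C8 at the transition state of the substituted carbon at carbon path and -0.13 e on C9.

One more look at the barriers: the barrier in electronic energy above the separated molecules at B3LYP-D3(BJ)/def2-SVP in the gas phase on the substituted carbon at oxygen path, 8.2 kcal/mol, and that on the substituted carbon at carbon path, 8.4 kcal/mol, are about the same.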